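`CC(C)[C@H:6]([O:9][CH:4]=[CH2:2])[CH:8]=[CH2:1]>>CC(C)/[CH:6]=[CH:8]/[CH2:1][CH2:2][CH:4]=[O:9]`

Of the carbon-carbon bond that joins the two terminal methylene carbons and the bond between the ether oxygen and the carbon bearing the isopropyl group, which has come furthest at the transition state?

As drawn, the reactant is an allyl vinyl ether with an isopropyl group on the oxygen-bearing carbon of the allyl part, and the product is an open-chain aldehyde with a trans double bond next to the isopropyl group. C2-C1 forms and O9-C6 breaks. The reacting atoms form a ring of six atoms at the transition state, in a chair shape.

Reactant end of the path, transition state, product end: in that order, the Wiberg orders (IAO basis, at B3LYP-D3(BJ)/def2-SVP) of the bonds that change: C2-C1 0.00, 0.29, 0.99; O9-C6 0.92, 0.40, 0.00; C4-O9 1.06, 1.38, 1.94; C6-C8 1.01, 1.35, 1.92; C2-C4 1.88, 1.53, 0.99; C8-C1 1.97, 1.57, 1.03.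

O9-C6 links the ether oxygen to the carbon that bears the isopropyl and vinyl groups, and C2-C1 links the methylene end of the vinyl ether to the methylene end of the allyl part; in the calculation, of the bonds that form or break, O9-C6, which breaks, has come furthest at the transition state, 56% of its change in bond order, and C2-C1, which forms, least, 30%.

A synchronicity of 1 would mean that the bonds that form or break (C2-C1 and O9-C6) have all gone through the same share of their change in bond order at the transition state; it is 0.69, and the bonds that only change their order are not counted in it.

C2-C1 makes up 56% of the stretching of the two forming and breaking bonds in the transition state's imaginary mode (389i cm-1): the largest share.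

Atom by atom, the IAO charge, at B3LYP-D3(BJ)/def2-SVP, in e at the reactant end of the path, the transition state, the product end: C2 -0.37, -0.32, -0.29; C4 0.07, 0.13, 0.27; O9 -0.34, -0.44, -0.37; C6 0.10, 0.03, -0.13; C8 -0.13, -0.17, -0.15; C1 -0.29, -0.22, -0.23.

O9 is the ether oxygen of the reactant, placed between the vinyl carbon C4 and the allylic carbon C6, and it is the carbonyl oxygen of the aldehyde group in the product; in the computed path, on the way to the transition state O9 has become more negative by 0.10 e: the largest such shift among the labelled atoms.

Added up over the changing bonds that end at one atom, the Wiberg orders at the reactant end of the path, at the transition state and at the product end come to: O9 (O9-C6 and C4-O9): 1.98, 1.78, 1.94, lowest at the transition state.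

For the passage of this allyl vinyl ether through the chair-shaped ring of reacting atoms, the calculation gives a barrier in electronic energy above the reactant at its lowest located minimum at ωB97M-V/def2-TZVP//B3LYP-D3(BJ)/def2-SVP in the gas phase that comes to 31.3 kcal/mol.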